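Which ring of atoms carries the bond changes in `Br/[CH:5]=[CH:2]/[CH:6]=[CH2:7].C[C:3](C)=[CH:1]C(=O)C(F)(F)F>>C[C:3]1(C)[C@@H:5](Br)[CH:2]=[CH:6][CH2:7][C@@H:1]1C(=O)C(F)(F)F`? At the saddle point the reacting atoms form a ring of six: C5, C2, C6 and C7 from `C=C/C=C/Br`, with C1 and C3 from `CC(C)=CC(=O)C(F)(F)F`.

What can be read off the drawing with no calculation at all? C5 carries the bromine, C3 carries two methyl groups and C1 carries the trifluoroacetyl group. C7-C1 forms and C5-C3 forms. In the drawn product C6-C2 rises to a double bond, and C7-C6, C2-C5 and C1-C3 each drop to a single bond. The step drawn here, read from left to right, is a Diels-Alder reaction. The saddle point is exo, with the trifluoroacetyl group as the reference group, and s-cis.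

Where do the structures come from? The saddle point and the minima on both sides were optimised at B3LYP-D3(BJ)/def2-SVP, and every other level here is a single point on those geometries. That leaves three things to establish. How high is the barrier at the level of the optimisation? What do the single points give? And how far does each of them stand from that first number?

Here the level is B3LYP-D3(BJ)/def2-SVP in the gas phase, energies are told in electronic energy and a barrier is measured from the separated molecules, save where something else is named. The first answer is a barrier of 14.2 kcal/mol above the separated molecules, in electronic energy at B3LYP-D3(BJ)/def2-SVP in the gas phase. What does a change of basis set alone give? The calculation brings a barrier of 18.9 kcal/mol above the separated molecules, in electronic energy at B3LYP-D3(BJ)/def2-TZVP//B3LYP-D3(BJ)/def2-SVP in the gas phase. The remaining level has a different functional and a different basis set. Its single point comes to a barrier of 17.1 kcal/mol above the separated molecules, in electronic energy at M06-2X/6-31G(d)//B3LYP-D3(BJ)/def2-SVP in the gas phase.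

The barrier is one end of the question; what about the energy of the whole step? The optimised structures start with a reaction energy that comes to -41.4 kcal/mol between the separate, relaxed molecules of the two sides, in electronic energy at B3LYP-D3(BJ)/def2-SVP in the gas phase. The first single point brings a reaction energy that comes to -32.8 kcal/mol between the separate, relaxed molecules of the two sides, in electronic energy at B3LYP-D3(BJ)/def2-TZVP//B3LYP-D3(BJ)/def2-SVP in the gas phase. The second brings a reaction energy that comes to -47.6 kcal/mol between the separate, relaxed molecules of the two sides, in electronic energy at M06-2X/6-31G(d)//B3LYP-D3(BJ)/def2-SVP in the gas phase.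

How far, then, does each barrier stand from the first one? Set against B3LYP-D3(BJ)/def2-SVP, B3LYP-D3(BJ)/def2-TZVP//B3LYP-D3(BJ)/def2-SVP raises the barrier, counted from the separated molecules, by 4.7 kcal/mol; both barriers are in electronic energy in the gas phase. The second single point has its own answer. Set against B3LYP-D3(BJ)/def2-SVP, M06-2X/6-31G(d)//B3LYP-D3(BJ)/def2-SVP raises the barrier, counted from the separated molecules, by 2.9 kcal/mol; both barriers are in electronic energy in the gas phase. Outside that comparison, for steps of this kind the more reliable ωB97M-V/def2-TZVP puts the reaction energy about 10 kcal/mol lower than B3LYP-D3(BJ)/def2-TZVP does, which would make it about -43 kcal/mol for this step. ωB97M-V/def2-TZVP also gives this step a barrier of 21.3 kcal/mol.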